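Let us stand at the reactant end of the path, at the minimum that we draw on the board as `FC(F)(F)[C:4]([CH:7]=[CH2:6])=[N+:8]=[N-:3]`. We read it along the chain. C4 carries the trifluoromethyl group and has two further neighbours: N8 of the diazo unit and the vinyl carbon C7. N8 is joined to the terminal nitrogen N3, and the drawing puts the formal plus on N8 and the formal minus on N3. C7 is double-bonded to C6, a methylene end. N3 and C6 sit at the two ends of this chain, and the drawing gives them no bond to each other. This side of the board holds no ring.

Now we write out the whole step as drawn: `FC(F)(F)[C:4]([CH:7]=[CH2:6])=[N+:8]=[N-:3]>>FC(F)(F)[C:4]1=[CH:7][CH2:6][N:3]=[N:8]1`. As drawn, from left to right, this step is a 1,5-electrocyclisation of a vinyldiazo compound to a 3H-pyrazole.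

Let us compare the two sides of the arrow. On the right N3 and C6 are joined, so C6-N3 is the new bond, and it closes the ring. The ring on the right has five members. C7-C4 rises to a double bond, and C6-C7 and C4-N8 each drop to a single bond. C6 has two hydrogens on both sides of the arrow, and C7 has one on both sides.

That leaves some questions on the board. Where, in the stretch of the path in which these bonds change, does the transition state lie? How high does it stand above the reactant end? What does the contact between C6 and N3 look like on the other side of it? And where does the product end stand against the reactant end?

We need two conventions for what comes next. As a yardstick for the bonds, bond orders are Wiberg bond orders in the IAO basis. For the heights, energies are given in electronic energy at B3LYP-D3(BJ)/def2-SVP in the gas phase, unless something else is named, and a barrier is counted from the minimum at the reactant end of the path.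

We begin with the saddle point and its place on the path. The transition state comes at 44% of the stretch of the path in which the bonds change, and judged by how far the bond changes have come, the transition state is central. The calculation puts the saddle point at a 25.7 kcal/mol barrier in electronic energy above the minimum at the reactant end of the path at B3LYP-D3(BJ)/def2-SVP in the gas phase. Beside it we write a 26.3 kcal/mol barrier in electronic energy above the minimum at the reactant end of the path at ωB97M-V/def2-TZVP//B3LYP-D3(BJ)/def2-SVP in the gas phase. As for the profile, the path has a single stage.

Our attention now goes to the contact between N3 and C6, the two atoms that close the ring. C6-N3 reaches half of its change at 50% of the stretch of the path in which the bonds change. Looking at the same contact on the other side of the saddle point, we find that at 51% of the stretch of the path in which the bonds change the electronic energy at B3LYP-D3(BJ)/def2-SVP in the gas phase is 25.1 kcal/mol above the minimum at the reactant end of the path, with C6-N3 at 2.12 Å (bond order 0.56).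

Our eye moves on along the stretch, to the ring that is closing between C6 and N3. There at 98% of that stretch the energy is -1.8 kcal/mol, with C6-N3 at 1.58 Å (bond order 0.97). The point at 98% of that stretch is not the path's end: its energy stands 4.2 kcal/mol above the minimum at the product end of the path. For the whole step the calculation gives a -6.0 kcal/mol reaction energy in electronic energy between the minima at the two ends of the path at B3LYP-D3(BJ)/def2-SVP in the gas phase. On the same geometries the more reliable ωB97M-V/def2-TZVP gives this step a reaction energy of -13.0 kcal/mol.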